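A: On the left of `FC(F)(F)[C:4]1=[C:2](C(F)(F)F)[C@@H:3]2O[C@H:9]1[CH:5]=[CH:8]2>>FC(F)(F)[C:4]#[C:2]C(F)(F)F.o1[cH:3][cH:8][cH:5][cH:9]1`, C2 and C4 each carry a trifluoromethyl group and share a double bond. Next to them stand C3 and C9, each bearing one hydrogen and linked through the ring oxygen. C3 is also bonded to C8, C9 to C5, and C5 and C8 share a double bond.

B: Which bonds have to go?

A: C3-C2 and C9-C4 break, which frees C2 and C4 as the alkyne and leaves the oxygen ring behind.

B: What do we call that?

A: The step drawn here, read from left to right, is a retro-Diels-Alder loss of an alkyne from a 7-oxanorbornadiene to a furan.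

B: And the bonds that stay?

A: C3-C8 and C5-C9 rise to double bonds, C8-C5 drops to a single bond, and C4-C2 becomes a triple bond.

B: What would one expect from the structures alone, before any energy?

A: The forecaster reasoned that the oxygen bridge pinched the two bridgeheads together. It expected the release of that tension to favour the products. The furan ring should regain stabilisation on cleavage as well. Building a triple bond out of a double bond and two single bonds should still be costly. The forecaster concluded that the step should be clearly uphill in electronic energy.

B: And the barrier?

A: The forecaster argued that the trifluoromethyl groups should make the addition of the alkyne to the furan easy. It reasoned that the barrier should equal the reaction energy plus the climb from the separated products to the saddle point.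

B: What does the calculation say?

A: One convention comes first: barriers are counted from the reactant at its lowest located minimum; unless something else is named they are given in electronic energy, in the gas phase, at ωB97M-V/def2-TZVP//B3LYP-D3(BJ)/def2-SVP. On that footing the calculation finds a barrier of 37.9 kcal/mol in electronic energy above the reactant at its lowest located minimum at ωB97M-V/def2-TZVP//B3LYP-D3(BJ)/def2-SVP in the gas phase. The blind forecast of 33.0 kcal/mol for the barrier in electronic energy above the reactant at its lowest located minimum at ωB97M-V/def2-TZVP//B3LYP-D3(BJ)/def2-SVP in the gas phase was 4.9 kcal/mol too low.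

B: And counted along the path itself?

A: Counted that way, the saddle point stands at a barrier of 37.9 kcal/mol in electronic energy above the minimum at the reactant end of the path at ωB97M-V/def2-TZVP//B3LYP-D3(BJ)/def2-SVP in the gas phase.

B: Same geometries, other levels?

A: On the geometries optimised at B3LYP-D3(BJ)/def2-SVP, the saddle point's and those of the minima on both sides, the barrier in electronic energy above the reactant at its lowest located minimum in the gas phase comes to 32.3 kcal/mol at B3LYP-D3(BJ)/def2-SVP, 33.7 kcal/mol at B3LYP-D3(BJ)/6-31G(d), 30.2 kcal/mol at B3LYP-D3(BJ)/def2-TZVP, 36.4 kcal/mol at PBE0-D3(BJ)/def2-TZVP and 37.9 kcal/mol at ωB97M-V/def2-TZVP.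

B: What does each change relative to the level of the geometry?

A: Three shifts are worth naming. Going from B3LYP-D3(BJ)/def2-SVP to B3LYP-D3(BJ)/6-31G(d)//B3LYP-D3(BJ)/def2-SVP, in electronic energy in the gas phase, raises the barrier, counted from the reactant at its lowest located minimum, by 1.4 kcal/mol. Next, going from B3LYP-D3(BJ)/def2-SVP to B3LYP-D3(BJ)/def2-TZVP//B3LYP-D3(BJ)/def2-SVP, in electronic energy in the gas phase, lowers the barrier, counted from the reactant at its lowest located minimum, by 2.1 kcal/mol. Last, going from B3LYP-D3(BJ)/def2-SVP to PBE0-D3(BJ)/def2-TZVP//B3LYP-D3(BJ)/def2-SVP, in electronic energy in the gas phase, raises the barrier, counted from the reactant at its lowest located minimum, by 4.1 kcal/mol.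

B: Where does the step lead?

A: The step comes with a 21.0 kcal/mol reaction energy in electronic energy between the minima at the two ends of the path at ωB97M-V/def2-TZVP//B3LYP-D3(BJ)/def2-SVP in the gas phase. Beside it stands a 16.3 kcal/mol reaction energy in electronic energy between the minima at the two ends of the path at B3LYP-D3(BJ)/def2-SVP in the gas phase. The separated pair carries a 25.8 kcal/mol reaction energy in electronic energy between the separate, relaxed molecules of the two sides at ωB97M-V/def2-TZVP//B3LYP-D3(BJ)/def2-SVP in the gas phase. The blind forecast of 20.0 kcal/mol for the reaction energy in electronic energy between the separate, relaxed molecules of the two sides at ωB97M-V/def2-TZVP//B3LYP-D3(BJ)/def2-SVP in the gas phase was 5.8 kcal/mol too low.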